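`C[CH:4]=[N+:2]=[N-:7].CC[C:9]#[C:3]C`

The forecaster thought straight away of the two ends of the three-atom chain in the left-hand molecule: the carbon C4 and the nitrogen N7. The step on the page is `C[CH:4]=[N+:2]=[N-:7].CC[C:9]#[C:3]C>>CC[C:9]1=[C:3](C)[N:7]=[N:2][C@H:4]1C`. The step drawn here, read from left to right, is a 1,3-dipolar cycloaddition of a diazo compound to an alkyne. Partner A is `C[CH:4]=[N+:2]=[N-:7]`, which bears N2, C4 and N7, and partner B is `C[C:3]#[C:9]CC`, which bears C3 and C9. On the page, C4 carries a methyl group and a hydrogen, C9 an ethyl group and C3 a methyl group. Two bonds form, C4-C9 and N7-C3, and a five-membered ring closes with N2 and N7 side by side. C4-N2 drops to a single bond. The triple bond between C9 and C3 ends up as the double bond of the ring.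

The forecaster reasoned that the chain would act mainly through its carbon end, with C4 as the electron-rich terminus. From that the forecaster expected C4-C9 to lead and N7-C3 to lag. At the transition state the distance for C4-C9 should be clearly shorter than the one for N7-C3. The forecaster thought the methyl group on C4 should make the chain a slightly better donor and should pull the barrier down a little. It reasoned that the ethyl and methyl groups on the triple bond would make that bond a poorer acceptor. It concluded that the barrier should end up somewhat above that of the simplest parent pair. The forecaster expected a strongly exothermic step because two pi bonds would be traded for two sigma bonds. It inferred that the transition state should lie early, with long forming bonds and a triple bond only slightly bent.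

From here on the molecules are in the hands of the calculation. The level is ωB97M-V/def2-TZVP//B3LYP-D3(BJ)/def2-SVP in the gas phase, the energies are given in electronic energy and a barrier is counted from the complex of the two partners, unless something else is named. A chemist wants to know first how many events lie between the two ends. The path has a single stage, and the saddle point on it carries a single imaginary frequency of 438i cm-1. Across the whole change the calculation gives a -52.9 kcal/mol reaction energy at ωB97M-V/def2-TZVP//B3LYP-D3(BJ)/def2-SVP in the gas phase, in electronic energy, between the minima at the two ends of the path. How high is the climb to the saddle point? Level after level on the same structures (the saddle point and the minima on both sides, from B3LYP-D3(BJ)/def2-SVP), the barrier in electronic energy above the complex of the two partners in the gas phase reads 18.7 kcal/mol at B3LYP-D3(BJ)/def2-SVP, 20.9 kcal/mol at M06-2X/6-311+G(d,p), 22.2 kcal/mol at M06-2X/def2-TZVP, 21.4 kcal/mol at ωB97X-D/def2-SVP and 20.6 kcal/mol at ωB97M-V/def2-TZVP. The blind forecast of 21.0 kcal/mol for the barrier in electronic energy above the complex of the two partners at ωB97M-V/def2-TZVP//B3LYP-D3(BJ)/def2-SVP in the gas phase turned out 0.4 kcal/mol too high, which counts as a hit.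

What does each molecule pay to get into shape? The electronic distortion energy of partner B at B3LYP-D3(BJ)/def2-SVP in the gas phase, 10.8 kcal/mol, is smaller than that of partner A, 16.7 kcal/mol. Once both are in that shape, the two molecules share an electronic interaction energy of -13.3 kcal/mol between the two distorted partners at the transition state at B3LYP-D3(BJ)/def2-SVP in the gas phase.

Now the two new bonds, one at a time. The product of the step has a C4-C9 distance of 1.51 Å at the product end of the path, and the saddle point has a C4-C9 distance of 2.27 Å at the transition state. The forecast of 2.25 Å for C4-C9 turned out 0.02 Å too short, which counts as a hit. The other new bond shows an N7-C3 distance of 1.44 Å at the product end of the path, and the saddle point has an N7-C3 distance of 2.34 Å at the transition state. The forecast of 2.55 Å for N7-C3 turned out 0.21 Å too long. Of the stretching of the two forming bonds in the imaginary mode, C4-C9 makes up 60%.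

Charges and bond orders come next, and the charges are IAO charges and the bond orders are of Wiberg's kind, in the IAO basis, at B3LYP-D3(BJ)/def2-SVP. Partner A has given up 0.08 e of charge at the transition state, and partner B has taken up 0.08 e of charge at the transition state. On the new bonds, the bond order of C4-C9 at the transition state, 0.29, and that of N7-C3, 0.24, are about the same. The bonds already there show a C4-N2 bond order of 1.31 at the transition state, a C9-C3 bond order of 2.50 and an N2-N7 bond order of 2.28. C4-C9 has covered 29% of the way to its product bond order, and N7-C3 has covered 22% of the way to its product bond order. The two forming bonds have made 26% of their change in bond order on average. The blind forecast that the transition state would be early holds: the transition state is early.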